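Student: Which bonds have to be made and broken in `C/[N+:9]([O-:6])=[CH:4]/c1cccc(Cl)c1.FC(F)(F)[C:7]#[CH:2]>>C[N:9]1[O:6][C:7](C(F)(F)F)=[CH:2][C@@H:4]1c1cccc(Cl)c1`?

Tutor: Two bonds have to be made, C4-C2 and O6-C7. The step drawn here, read from left to right, is a 1,3-dipolar cycloaddition of a nitrone to an alkyne. Take the nitrone, the left-hand molecule, to begin with. Its reacting atoms run C4, N9, O6: C4 is double-bonded to N9, N9 carries a formal positive charge, and O6, singly bonded to N9, carries a formal negative charge. N9 also bears a methyl group. C4 bears one hydrogen and a phenyl ring with a chlorine at a meta position. The alkyne is the small molecule on the right. Its triple bond joins C2 and C7. C2 is the terminal carbon and bears one hydrogen, and C7 bears the trifluoromethyl group. The drawing pairs the ends: C4 forms its new bond to the hydrogen-bearing C2, and O6 forms its new bond to C7, the carbon with the trifluoromethyl group. As for breaking, no bond is drawn as cut outright. C4-N9 drops to a single bond. C2-C7, triple in the alkyne, is a double bond in the product. The formal charges on N9 and O6 are absent from the product, where these two atoms are neutral and N9, O6, C7, C2 and C4 are joined in a ring. C4 carries four different groups in the product, its hydrogen, the aryl ring, N9 and C2, and the drawing gives that carbon one configuration. No structure was relaxed in a solvent model: each such model acts on the gas-phase geometries as they are; a barrier is counted from the separated molecules; every barrier here is an electronic energy at B3LYP-D3(BJ)/def2-SVP. For this step a barrier of 6.9 kcal/mol in the gas phase stands beside one of 9.3 kcal/mol in a conductor-like polarizable continuum model of acetonitrile: the change of medium shifts the barrier by +2.4 kcal/mol. In the class as counted, 473 steps, a median shift of +3.8 kcal/mol is found, and a span of +2.3 kcal/mol to +5.1 kcal/mol for eight of ten; this step belongs to those counted and lies within that span. For a further step that belongs to this class, the barrier in the gas phase plus 3.8 kcal/mol serves as the estimate of the one in the conductor-like model of acetonitrile, the margin being 1.5 kcal/mol, the span's greatest distance from the median; the margin is on the shift alone, not on how true the continuum model is. Carried out on this step, the rule gives 6.9 kcal/mol plus 3.8 kcal/mol, that is 10.7 kcal/mol, while the conductor-like model of acetonitrile gives 9.3 kcal/mol, a distance of 1.4 kcal/mol, inside the margin; without the 3.8 kcal/mol of the rule the gap is 2.4 kcal/mol.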